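In `c1cncc([C@H:4]2[N:6]=[CH:5][CH2:3]2)c1>>c1cncc(/[CH:4]=[N:6]/[CH:5]=[CH2:3])c1`, C4 bears a pyridine ring and one hydrogen atom, C5 bears one hydrogen atom, C3 bears two hydrogen atoms, and N6 bears none. The pyridine ring is joined to C4 through a ring carbon meta to the pyridine nitrogen. That nitrogen carries no label, and none of its bonds changes. C4 is the one stereocentre of the reactant. The step drawn here, read from left to right, is a four-electron ring opening of a 1-azetine.

The reactant `[CH:5]1=[N:6][C@H:4](c2cccnc2)[CH2:3]1` holds a four-membered ring of three carbons and one nitrogen. Going round this ring, C4 is joined to N6, N6 to C5 by a double bond, C5 to C3, and C3 back to C4. The product `[CH2:3]=[CH:5]/[N:6]=[CH:4]/c1cccnc1` is an open chain: an imine whose nitrogen carries a vinyl group and whose imine carbon carries the pyridine ring. Reactant and product are isomers, and four bonds change between them. C3-C4 breaks, and the ring is opened at that bond. Between atoms not already bonded, no bond forms. C3-C5 rises to a double bond, so C3 and C5 make up the vinyl group of the product. N6-C4 rises to a double bond, so C4 becomes the imine carbon. C5-N6 drops to a single bond. The double bond at N6 thus moves from the side of C5 to the side of C4, while N6 keeps the same two neighbours. The chain of the product reads C3, C5, N6, C4, and then the pyridine ring. No hydrogen atom moves: C3 keeps two, and C5 and C4 keep one each. The pyridine ring stays bonded to C4 on both sides of the reaction. In the product, C4 has three neighbours, namely N6, a hydrogen atom and the ring, and the stereocentre is gone. The product is drawn with a defined geometry at the N6-C4 double bond, the pyridine ring and the vinyl group standing on opposite sides of it.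

Energies are electronic, at B3LYP-D3(BJ)/def2-SVP in the gas phase, counted from the minimum at the reactant end of the path; how far a bond has come means the share made of its change in Wiberg bond order between the path's two ends. The barrier comes to 26.2 kcal/mol, the reaction energy to -13.2 kcal/mol. At the saddle point C3-C4 measures 2.09 Å (bond order 0.57). The 284 steps of its class, computed alike, have a median of 46% for how far the breaking bond has come at the saddle point, and eight of ten lie between 44% and 50%; here it is 44%: this step lies at the lower edge of that span, within a point of its end. Cut in two at their median reaction energy, -6.2 kcal/mol, these steps part so: the more downhill half has its saddle points at a median of 45%, the other half at 47%: in this class the bonds have come less far at the saddle points of the more downhill steps; this step is of the more downhill half. From class to class: of the 87 classes computed alike, the third whose median reaction energies are the most downhill (-107.9 kcal/mol to -31.5 kcal/mol) has its classes' saddle points at a median of 27%, the middle third 39%, the third at the uphill end (-9.5 kcal/mol to +39.7 kcal/mol) 51%; this step's class, at -6.2 kcal/mol, is of the last third; for related steps textbooks know this direction, the more downhill the earlier the saddle point, as the Hammond postulate. Eight of ten or more of the steps of this step's class keep within 4 points of its median; allow for as much on a next step of the class; less far the more downhill that next step is.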